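The one bond to be made in `CC(C)C/[CH:2]=[CH:9]/[C:6](C)=[N+:3]=[N-:7]>>CC(C)C[C@H:2]1[CH:9]=[C:6](C)[N:3]=[N:7]1` is C2-N7, while C2-C9 and C6-N3 each drop to a single bond. The step drawn here, read from left to right, is a 1,5-electrocyclisation of a vinyldiazo compound to a 3H-pyrazole. On the left stands an open chain, `C[C:6](/[CH:9]=[CH:2]/CC(C)C)=[N+:3]=[N-:7]`. Its diazo carbon, C6, carries a methyl group and is joined by a single bond to C9, and C9 is double-bonded to C2 in a trans alkene. C6 is double-bonded to N3, and N3 is bonded to the terminal nitrogen, N7; as drawn, N3 bears a positive formal charge and N7 a negative one. C9 carries one hydrogen, and C2 carries one hydrogen and an isobutyl group. On the right stands `C[C:6]1=[CH:9][C@H:2](CC(C)C)[N:7]=[N:3]1`, a five-membered ring of C2, C9, C6, N3 and N7 with no formal charges, closed by the new bond C2-N7. No pair of atoms bonded on the left comes apart on the right. C9-C6 rises to a double bond. The ring carbon C2 has four single bonds on the right, to C9, N7, its hydrogen and the isobutyl group, and is drawn as a stereocentre. Electronic energies in the gas phase are used throughout; a reaction energy is the difference between the reactant and the product, each at its lowest located minimum; one set of geometries, optimised at B3LYP-D3(BJ)/def2-SVP, serves both levels. The reaction energy of this step is -11.3 kcal/mol at M06-2X/def2-TZVP, -15.7 kcal/mol at ωB97M-V/def2-TZVP; the shift is -4.4 kcal/mol. Within the class, over 99 counted steps, the shift has a median of -3.8 kcal/mol, eight of ten from -4.5 kcal/mol to -3.5 kcal/mol; among those counted, this step lies inside that span. For a further step of this class, take 3.8 kcal/mol off the value at M06-2X/def2-TZVP, and the result estimates that step's reaction energy at ωB97M-V/def2-TZVP; 0.7 kcal/mol is the margin, that span's farthest reach from its median; the margin is on the shift between the two levels alone, not on how accurate either level is. Applied to this step, the rule turns -11.3 kcal/mol into -15.1 kcal/mol (less 3.8 kcal/mol), against -15.7 kcal/mol at ωB97M-V/def2-TZVP, 0.6 kcal/mol away, inside the margin; without the median shift the two values lie 4.4 kcal/mol apart.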